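`C/C=[C:7](/N)[C:4](=[CH2:6])[NH2:1]>>C/C=[C:7](/N)[CH2:6][C-:4]=[NH2+:1]` As drawn, the starting material is a diene with an amino group on each inner carbon; the product has the aminopropenyl group on a methylene carbon, next to a carbon drawn with a negative charge and doubly bonded to a positive nitrogen. C7-C6 forms and C7-C4 breaks. Which has come furthest at the transition state: the new bond from the aminopropenyl carbon to the terminal methylene, or the old bond between the two amino-bearing carbons?

The reactant is `C/C=[C:7](/N)[C:4](=[CH2:6])[NH2:1]` and the product is `C/C=[C:7](/N)[CH2:6][C-:4]=[NH2+:1]`.

Reactant end of the path, transition state, product end: in that order, the Wiberg orders (IAO basis, at B3LYP-D3(BJ)/def2-SVP) of the bonds that change: C7-C6 0.01, 0.57, 0.99; C7-C4 1.01, 0.67, 0.01; C4-N1 1.11, 1.22, 1.68; C4-C6 1.80, 1.33, 1.07.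

The migrating carbon C7, which bears an amino group and the propenyl double bond, is tied to both C6 and C4 in the three-membered ring of the transition state, and among the bonds that form or break the one furthest along at the transition state is C7-C6, which forms, at 58% of its change in bond order; the one least far along is C7-C4, which breaks, at 33%.

Atom by atom, the IAO charge, at B3LYP-D3(BJ)/def2-SVP, in e at the reactant end of the path, the transition state, the product end: N1 -0.50, -0.46, -0.32; C4 0.11, -0.12, -0.15; C7 0.09, 0.15, 0.12; C6 -0.37, -0.21, -0.26.

C4 is the carbon that holds the amino nitrogen N1 and the methylene group in the reactant, and is drawn with the negative charge in the product; in the calculation, on the way to the transition state C4 has become more negative by 0.23 e: the largest such shift among the labelled atoms. C6 is the terminal methylene carbon of the reactant, the atom to which the aminopropenyl group becomes attached, and here on the way to the transition state C6 has become more positive by 0.16 e: the largest such shift among the labelled atoms. Of the whole shift in charge on the labelled atoms the larger part lies before the transition state. Reactant end of the path, transition state, product end: in that order, the sum of the Wiberg orders of the changing bonds that end at one atom: C4 (C7-C4, C4-N1 and C4-C6): 3.92, 3.22, 2.76, the transition state's neither the lowest nor the highest of the three by as much as 0.10; C6 (C7-C6 and C4-C6): 1.81, 1.90, 2.06, the transition state's neither the lowest nor the highest of the three by as much as 0.10.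

For this shift of the aminopropenyl group from C4 to C6 the calculation gives a 68.5 kcal/mol barrier in electronic energy above the minimum at the reactant end of the path at ωB97M-V/def2-TZVP//B3LYP-D3(BJ)/def2-SVP in the gas phase.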